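I read the drawing first: `Clc1cccc([N:3]=[N+:2]=[N-:1])c1.CO/[CH:4]=[CH:6]/C=O>>CO[C@@H:4]1[N:1]=[N:2][N:3](c2cccc(Cl)c2)[C@H:6]1C=O`. The azide has three nitrogens in a row. N3 carries the aryl ring and N1 is the free end. The enal has its double bond between C4 and C6. C4 carries the methoxy group and C6 carries the aldehyde group. N3-C6 forms and N1-C4 forms, so a ring of five atoms closes. C6-C4 drops to a single bond, and so does N3-N2.

Now the one change. The other member starts from `[N-:1]=[N+:2]=[N:3]c1ccccc1Cl`. The group on N3 is 3-chlorophenyl in one member and 2-chlorophenyl in the other. The chlorine sits on no reacting atom. In the 2-chlorophenyl member its carbon is next to the ring carbon bonded to N3. In the 3-chlorophenyl member one ring carbon lies between those two.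

The forecaster reasoned that the height of the azide's filled orbital would govern the reaction. Anything that drained the azide should raise the barrier. A meta chlorine would pull density out of the azide through the ring by induction. An ortho chlorine should pull harder by induction. It should also twist the ring away from the plane of the azide. That twist would leave density on the azide and raise its filled orbital. The forecaster judged that the twist would slightly outweigh the stronger pull. It expected a lower barrier for the 2-chlorophenyl member. It guessed a size for that gap too.

Energies are given in electronic energy at ωB97M-V/def2-TZVP//B3LYP-D3(BJ)/def2-SVP in the gas phase and a barrier is counted from the separated molecules, unless something else is named. On the ranking of the two members, the blind forecast that the 2-chlorophenyl member would have the lower barrier holds: the barrier in electronic energy above the separated molecules at ωB97M-V/def2-TZVP//B3LYP-D3(BJ)/def2-SVP in the gas phase for the 2-chlorophenyl member, 22.8 kcal/mol, is lower than that for the 3-chlorophenyl member, 24.6 kcal/mol. The blind forecast of 1.2 kcal/mol for the gap by which the 2-chlorophenyl member would lie below the other, both barriers taken in electronic energy above the separated molecules at ωB97M-V/def2-TZVP//B3LYP-D3(BJ)/def2-SVP in the gas phase, came out 0.6 kcal/mol too small, which counts as a hit. Member against member, the barrier in electronic energy above the separated molecules at ωB97M-V/def2-TZVP//B3LYP-D3(BJ)/def2-SVP in the gas phase of the 2-chlorophenyl member lies 1.8 kcal/mol below that of the 3-chlorophenyl member.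

I turn to the transition states. Charges are IAO charges and bond orders are Wiberg bond orders in the IAO basis, at B3LYP-D3(BJ)/def2-SVP. The ring with the chlorine stands on N3. The bond to ask about is N3-C6, then N1-C4, then the charges on the four atoms that take the new bonds. The two members are about the same in the share of its change in bond order that N3-C6 has made, the share of its change in bond order that N1-C4 has made, the charge on N3, the charge on N1, the charge on C6 and the charge on C4, all at the transition state. How far along the path do they stand? The transition state is central in both members. Where does the step end? The reaction energy in electronic energy between the separate, relaxed molecules of the two sides at ωB97M-V/def2-TZVP//B3LYP-D3(BJ)/def2-SVP in the gas phase for the 3-chlorophenyl member, -21.6 kcal/mol, and that for the 2-chlorophenyl member, -22.4 kcal/mol, are about the same. Last, the two barriers again. The barrier in electronic energy above the separated molecules at B3LYP-D3(BJ)/def2-SVP in the gas phase for the 3-chlorophenyl member, 18.3 kcal/mol, and that for the 2-chlorophenyl member, 17.8 kcal/mol, are about the same.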